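Student: Can you walk me through this step from one end to the other?

Tutor: Gladly. We start with the drawing: `C[N+:4](=[CH2:7])[C-:9](C1OCCO1)[CH:10]=[C:6](C)[CH3:8]>>C[N:4]([CH3:7])/[C:9](C1OCCO1)=[CH:10]\[C:6](C)=[CH2:8]`. Look at the left side. N4 carries a positive formal charge, and C9 next to it carries a negative one. N4 holds three carbons: a methyl group, the methylene carbon C7 through a double bond, and C9. C9 holds two further groups, a ring and C10. The ring is joined through its carbon between two oxygens. That ring has five atoms, two of them oxygen. C10 bears one hydrogen and is double-bonded to C6. C6 carries two methyl groups, and the carbon of one of them is C8, which holds H8.

Now the right side. C7 has become a methyl group on N4, and the two formal charges are gone. H8-C7 forms and H8-C8 breaks. Around these two bonds the drawing moves its double bonds: N4-C7 drops to a single bond, C10-C9 rises to a double bond, C6-C10 drops to a single bond, and C8-C6 rises to a double bond. The ring on C9 and the methyl group on N4 stay as drawn. So H8 passes from C8 to C7, the two ends of the chain C8, C6, C10, C9, N4, C7.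

As drawn, from left to right, this step is a [1,6] shift of hydrogen from a methyl group, cis to the dipole on the far carbon of the vinyl group, to the methylene end of a vinyl azomethine ylide, giving an N-methyl-1-aminodiene.

Before we follow it, a word on the numbers. The level is B3LYP-D3(BJ)/def2-SVP in the gas phase, the energies are given in electronic energy and a barrier is counted from the minimum at the reactant end of the path, unless something else is named. Bond orders are Wiberg bond orders in the IAO basis and charges are IAO charges.

Keep your eye on H8 and its two neighbours, C7 and C8. The point at 5% of the stretch of the path in which the bonds change has an electronic energy at B3LYP-D3(BJ)/def2-SVP in the gas phase of 1.4 kcal/mol above the minimum at the reactant end of the path, with 1.96 Å for H8-C7 (bond order 0.09), 1.13 Å for H8-C8 (0.85).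

Next comes the pass that H8 has to cross. How high is it? The calculation gives a barrier that comes to 4.6 kcal/mol above the minimum at the reactant end of the path, in electronic energy at B3LYP-D3(BJ)/def2-SVP in the gas phase. Beside it stands a barrier that comes to 7.4 kcal/mol above the minimum at the reactant end of the path, in electronic energy at ωB97M-V/def2-TZVP//B3LYP-D3(BJ)/def2-SVP in the gas phase.

Where does the transition state lie? 45% of the stretch of the path in which the bonds change lies before the transition state. In terms of the bonds to H8, the two forming and breaking bonds have made 37% of their change in bond order at the transition state, on average: by that measure (under 40% early, over 60% late) it is early; where it lies on the way, in per cent of the stretch, is another measure. Along the path the bonds change in one stage.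

Now go back to H8, this time on the other side of the transition state, with C7 and C8 again the atoms to read. The point at 76% of the stretch of the path in which the bonds change has an electronic energy at B3LYP-D3(BJ)/def2-SVP in the gas phase of 8.7 kcal/mol below the minimum at the reactant end of the path, with 1.12 Å for H8-C7 (bond order 0.83), 1.75 Å for H8-C8 (0.11).

From the point at 76% of that stretch the energy has 11.4 kcal/mol yet to fall to the minimum at the product end of the path. The step has a -20.1 kcal/mol reaction energy between the minima at the two ends of the path, in electronic energy at B3LYP-D3(BJ)/def2-SVP in the gas phase.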